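Let us put the step on the board and read it from left to right: `CCC[C:5]1=[C:7](F)[C:3](=[O:4])[C:6](=[O:2])[O:9]1>>CCC[C:5]([C:7](F)=[C:3]=[O:4])=[O:9].[C-:6]#[O+:2]`.

Seeing these structures, the forecaster thought of the two breaking bonds as bonds of different kinds. The forecaster reasoned that the link between two carbonyl carbons in C6-C3 would be weakened by its electron-poor neighbours. It argued that cleavage would let C3 become a ketene carbon already prepared by conjugation with the ring alkene. The forecaster pictured O9-C6 as a ring carbon-oxygen single bond with some double-bond character. It reasoned that the loss of this bond would be repaid as O9 took a full carbonyl bond to C5. The forecaster expected C6-C3 to stretch the more of the two. O9-C6 should lengthen only moderately, with the departing carbon monoxide still partly held by the oxygen. The forecaster concluded that the transition state would sit around the middle of the path and be central overall.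

For the energy, the forecaster reasoned that the step would have a large driving force behind it. It argued that the great stability of carbon monoxide and the relief of the two adjacent carbonyls would both contribute. It mistakenly thought that the fluorine, which in fact destabilizes a ketene, would help by stabilizing the forming ketene terminus. The acyl conjugation should help as well. The forecaster judged that these effects would keep the barrier down.

Now we read the board itself. The ring has five atoms: C5, C7, C3, C6 and O9. The propyl chain stands on C5 and the fluorine on C7. C3 carries O4 and C6 carries O2, each as a carbonyl group. On the right side C6 has left with O2 as carbon monoxide, and the two bonds O9-C6 and C6-C3 are gone. O9-C5 rises to a double bond, C3-C7 rises to a double bond, C6-O2 rises to a triple bond, and C7-C5 drops to a single bond. As drawn, from left to right, this step is a loss of carbon monoxide from a furan-2,3-dione to an alpha-oxoketene.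

We take the distances first, starting with the carbon-oxygen bond. The optimised reactant has O9-C6 measuring 1.39 Å at the reactant end of the path, and the saddle point has O9-C6 measuring 2.22 Å at the transition state. The forecast of 1.80 Å for O9-C6 came out 0.42 Å too short.

Now the carbon-carbon bond. In the calculation the reactant shows C6-C3 measuring 1.56 Å at the reactant end of the path, and the saddle point shows C6-C3 measuring 2.22 Å at the transition state. The forecast of 2.05 Å for C6-C3 came out 0.17 Å too short. The guess that C6-C3 would stretch the more of the two does not hold: O9-C6 stretches more.

How much bonding is left across those two distances? The charges are IAO charges and the bond orders are of Wiberg's kind, in the IAO basis, at B3LYP-D3(BJ)/def2-SVP. At the saddle point we find a bond order of 0.17 for O9-C6 at the transition state and a bond order of 0.26 for C6-C3. And how far have these two come from the reactant? O9-C6 has made 84% of its change in bond order, and C6-C3 has made 71% of its change in bond order. On average the two breaking bonds stand at 77% of their change in bond order. The blind forecast that the transition state would be central does not hold: the saddle point is late.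

What of the rest of the framework at the saddle point? The ring bonds stand with a bond order of 1.66 for O9-C5 at the transition state, a bond order of 1.45 for C3-C7 and a bond order of 1.13 for C7-C5. The departing carbon monoxide and the ketene oxygen show a bond order of 2.44 for C6-O2 and a bond order of 2.01 for C3-O4.

We also follow the charges, atom by atom. On the departing carbon we have a charge of 0.47 e on C6 at the reactant end of the path, set beside a charge of 0.24 e on C6 at the transition state. On the ring oxygen the pair is a charge of -0.32 e on O9 at the reactant end of the path and a charge of -0.41 e on O9 at the transition state. The ketene carbon shows a charge of 0.27 e on C3 at the reactant end of the path and a charge of 0.41 e on C3 at the transition state.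

Last comes the climb itself. Energies are given in electronic energy at ωB97M-V/def2-TZVP//B3LYP-D3(BJ)/def2-SVP in the gas phase and a barrier is counted from the minimum at the reactant end of the path, unless something else is named. For the whole step we have a reaction energy of 20.1 kcal/mol in electronic energy between the minima at the two ends of the path at ωB97M-V/def2-TZVP//B3LYP-D3(BJ)/def2-SVP in the gas phase. The guess of a large driving force does not hold in electronic energy at this level: the step is uphill.

We try continuum media next. At B3LYP-D3(BJ)/def2-SVP, in electronic energy, the SMD (solvation model based on density) continuum model of toluene in place of the gas phase raises the barrier, counted from the reactant at its lowest located minimum, by 3.1 kcal/mol. At B3LYP-D3(BJ)/def2-SVP, in electronic energy, the SMD (solvation model based on density) continuum model of acetonitrile in place of the gas phase raises the barrier, counted from the reactant at its lowest located minimum, by 5.2 kcal/mol.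

Now the functionals, side by side. Level after level on the same structures (the saddle point and the minima on both sides, from B3LYP-D3(BJ)/def2-SVP), the barrier in electronic energy above the minimum at the reactant end of the path in the gas phase reads 31.8 kcal/mol at B3LYP-D3(BJ)/def2-SVP, 30.3 kcal/mol at B3LYP-D3(BJ)/6-31G(d), 33.5 kcal/mol at M06-2X/6-31G(d), 39.8 kcal/mol at PBE0-D3(BJ)/def2-SVP and 31.1 kcal/mol at ωB97M-V/def2-TZVP. The blind forecast of 36.0 kcal/mol for the barrier in electronic energy above the minimum at the reactant end of the path at ωB97M-V/def2-TZVP//B3LYP-D3(BJ)/def2-SVP in the gas phase came out 4.9 kcal/mol too high.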